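Student: If I meet a barrier for this rearrangement in a paper, how much does the number depend on the level at which it was evaluated?

Tutor: Begin with the bonds. In the reactant `[H]/[N:2]=[C:4](/N)N[C:3](=O)[O:8]C` the carbonyl carbon C3 carries the methoxy oxygen O8, and the imine nitrogen N2 is doubly bonded to C4. In the product `C[O:8][NH:2][C@@:4]1(N)N[C:3]1=O` the methoxy group stands on N2, and C3 and C4 are joined directly. Read the changes off those two drawings: C3-C4 forms, O8-N2 forms, C3-O8 breaks, and C4-N2 drops to a single bond. C3 and C4 were already bridged by a nitrogen atom, so the new carbon-carbon bond closes a three-membered ring in the product. At the saddle point the reacting atoms C3, C4, N2 and O8 form a ring of four atoms.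

The saddle point and the minima on both sides of it were optimised at B3LYP-D3(BJ)/def2-SVP, and every other level is a single point on those geometries. Before any number, the convention: energies are given in electronic energy at B3LYP-D3(BJ)/def2-SVP in the gas phase, unless something else is named, and a barrier is counted from the minimum at the reactant end of the path.

What does the dispersion term do here? The calculation gives a plain answer: at B3LYP-D3(BJ)/def2-SVP, in electronic energy, the D3(BJ) dispersion term lowers the barrier, counted from the minimum at the reactant end of the path, by 1.1 kcal/mol.

What does a change of level do to the climb? According to the calculation, in electronic energy in the gas phase, the change from B3LYP-D3(BJ)/def2-SVP to M06-2X/def2-TZVP//B3LYP-D3(BJ)/def2-SVP raises the barrier, counted from the minimum at the reactant end of the path, by 9.9 kcal/mol. For the other one the calculation finds that in electronic energy in the gas phase, the change from B3LYP-D3(BJ)/def2-SVP to ωB97M-V/def2-TZVP//B3LYP-D3(BJ)/def2-SVP raises the barrier, counted from the minimum at the reactant end of the path, by 5.6 kcal/mol.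

How high, then, is the barrier at each level? The calculation finds that the barrier in electronic energy above the minimum at the reactant end of the path in the gas phase, always with the saddle point and the minima on both sides as optimised at B3LYP-D3(BJ)/def2-SVP, comes to 131.9 kcal/mol at B3LYP-D3(BJ)/def2-SVP, 133.0 kcal/mol at B3LYP/def2-SVP, 141.9 kcal/mol at M06-2X/def2-TZVP and 137.5 kcal/mol at ωB97M-V/def2-TZVP.

And what separates the two ends of the path? At the geometry's own level the calculation gives a reaction energy in electronic energy between the minima at the two ends of the path at B3LYP-D3(BJ)/def2-SVP in the gas phase that comes to 94.7 kcal/mol. The same level with the dispersion term left out yields a reaction energy in electronic energy between the minima at the two ends of the path at B3LYP/def2-SVP//B3LYP-D3(BJ)/def2-SVP in the gas phase that comes to 94.8 kcal/mol. Next the calculation gives a reaction energy in electronic energy between the minima at the two ends of the path at M06-2X/def2-TZVP//B3LYP-D3(BJ)/def2-SVP in the gas phase that comes to 93.5 kcal/mol. The remaining level yields a reaction energy in electronic energy between the minima at the two ends of the path at ωB97M-V/def2-TZVP//B3LYP-D3(BJ)/def2-SVP in the gas phase that comes to 92.9 kcal/mol.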